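The question is how the step `Cl[C:3][CH2:8]C1CCCC1>>Cl/[CH:3]=[CH:8]/C1CCCC1` runs along its path from the reactant end to the product end, and how high its barrier stands.

At the reactant end stands `Cl[C:3][CH2:8]C1CCCC1`. C3 has two bonds here, one to the chlorine atom and one to C8. C8 has four neighbours: C3, H8, a second hydrogen and a carbon atom of the cyclopentyl ring. At the product end stands `Cl/[CH:3]=[CH:8]/C1CCCC1`. There C3 carries the chlorine atom and the former H8, C8 carries the second hydrogen and the cyclopentyl ring, and a double bond joins C3 and C8. The step drawn here, read from left to right, is a 1,2-shift of hydrogen in a singlet carbene.

Comparing the two drawings, H8 is the atom that changes partner, from C8 to C3: H8-C3 forms and H8-C8 breaks. C8-C3 rises to a double bond. The chlorine atom remains on C3 and the cyclopentyl ring remains on C8, and their bonds are drawn alike on both sides. Three matters stay open for the path to settle: the height of the barrier, the place of the transition state, and the progress of the bond changes there.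

The answer needs numbers, and two conventions come with them. For the energies, unless something else is named, an energy here is an electronic energy at B3LYP-D3(BJ)/def2-SVP in the gas phase, and a barrier is counted from the minimum at the reactant end of the path. For the bonds, by bond order is meant the Wiberg bond order in the IAO basis. The path has a single stage.

The atoms to look at are H8, C3 and C8, through the distances H8-C3 and H8-C8. At 1% of the stretch of the path in which the bonds change the electronic energy at B3LYP-D3(BJ)/def2-SVP in the gas phase is 2.3 kcal/mol above the minimum at the reactant end of the path, with H8-C3 at 1.85 Å (bond order 0.10), H8-C8 at 1.13 Å (0.82).

How high is the barrier that H8 has to pass on its way from C8 to C3? The calculation gives a barrier in electronic energy above the minimum at the reactant end of the path at B3LYP-D3(BJ)/def2-SVP in the gas phase that comes to 9.5 kcal/mol. Beside it stands a barrier in electronic energy above the minimum at the reactant end of the path at ωB97M-V/def2-TZVP//B3LYP-D3(BJ)/def2-SVP in the gas phase that comes to 8.6 kcal/mol.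

Where along the stretch in which H8-C3 and H8-C8 change does the transition state lie? The transition state lies at 52% of the stretch of the path in which the bonds change.

And how far have the bond changes come at that transition state? Judged by how far the bond changes have come at the transition state, 46% on average (under 40% early, over 60% late), the transition state is central; the per cent of the stretch says where it lies on the way, which is another measure.

What do H8-C3 and H8-C8 look like on the product side of the transition state? At 78% of the stretch of the path in which the bonds change the electronic energy at B3LYP-D3(BJ)/def2-SVP in the gas phase is 0.5 kcal/mol below the minimum at the reactant end of the path, with H8-C3 at 1.19 Å (bond order 0.77), H8-C8 at 1.56 Å (0.16). The point at 78% of that stretch is not the path's end: its energy stands 60.5 kcal/mol above the minimum at the product end of the path. The step as a whole comes with a reaction energy in electronic energy between the minima at the two ends of the path at B3LYP-D3(BJ)/def2-SVP in the gas phase that comes to -61.0 kcal/mol.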